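What does this step do, and what do its two computed barriers tell me for a next step of its kind?

Let us start from the drawing, where the groups on the reacting atoms can be read off: `COC(=O)C[N+:9]([BH3-:5])=[CH2:2]>>COC(=O)C[N:9]([BH2:5])[CH3:2]`. The step drawn here, read from left to right, is a hydride shift from boron to carbon in the Lewis adduct of a borane and an imine. The step starts from the Lewis adduct of the borane and the imine, and the B-N bond stays; the saddle point and the path are computed here for that adduct alone, in the gas phase.

C2 is the methylene end of a double bond to N9, and it carries two hydrogens. N9 bears the formal positive charge and two other substituents: B5, and a methylene group that leads to the methyl ester. B5 bears the formal negative charge and three hydrogens, H5 among them. H5 travels from B5 to C2: the B5-H5 bond breaks, and the H5-C2 bond forms. C2-N9 drops to a single bond. In the product, C2 is a methyl group on N9, B5 bears two hydrogens, and neither N9 nor B5 carries a formal charge.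

On geometries from B3LYP-D3(BJ)/def2-SVP throughout: electronic energies in the gas phase, with barriers from the reactant at its lowest located minimum. 27.6 kcal/mol at B3LYP/def2-SVP, 27.9 kcal/mol at B3LYP-D3(BJ)/def2-SVP: this step's barrier moves by +0.3 kcal/mol between the two. In its class 108 steps are computed alike, median move 0.0 kcal/mol; eight of ten are found in the span from -0.5 kcal/mol to +0.6 kcal/mol: this step lies inside that span. In the median the class hardly moves, by 0.0 kcal/mol: what matters is the allowance; the B3LYP-D3(BJ)/def2-SVP barrier of a next step computed alike is estimated from its B3LYP/def2-SVP barrier by adding the class's median, and 0.6 kcal/mol is the allowance: the sum lay that near in eight of ten or more of the steps counted. The bare distance between this step's two barriers is 0.3 kcal/mol; the median puts the sum at 27.6 kcal/mol, a distance of 0.3 kcal/mol: within the allowance. This step belongs to the 108 steps counted.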